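`CC(=O)[CH:6]=[N+:5]=[N-:3].C[C:2]1=[C:9](C)C(=O)OC1=O`

Start with the ring of five reacting atoms at the saddle point, C6, N5, N3, C9 and C2, and read it off the reaction as drawn: `CC(=O)[CH:6]=[N+:5]=[N-:3].C[C:2]1=[C:9](C)C(=O)OC1=O>>CC(=O)[C@H:6]1[N:5]=[N:3][C@:9]2(C)C(=O)OC(=O)[C@:2]12C`. What are you looking at? On the left stands the diazo ketone `CC(=O)[CH:6]=[N+:5]=[N-:3]`, with a chain of three atoms, C6, N5 and N3, and with a hydrogen and an acetyl group on C6. As drawn, N5 carries a formal positive charge and N3 a formal negative one. Beside it you see the cyclic anhydride `C[C:2]1=[C:9](C)C(=O)OC1=O`, a ring of five atoms as drawn: C2, C9, two carbonyl carbons and one oxygen. C2 and C9 are joined by a double bond, and each of them bears a methyl group and one carbonyl carbon of the ring.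

What has to happen? The two ends of the chain have to reach the two carbons of that double bond: C6 meets C2, and N3 meets C9. So two bonds form in the same step, C6-C2 and N3-C9. And what becomes of the bonds already there? C6-N5 drops to a single bond, and so does C2-C9. N5-N3 is drawn as a double bond on both sides, and the formal charges on N5 and N3 are gone in the product `CC(=O)[C@H:6]1[N:5]=[N:3][C@:9]2(C)C(=O)OC(=O)[C@:2]12C`. Read that product for yourself: N5 and N3 now lie in a new ring, fused to the anhydride ring along C2-C9. The calculation describes this transition state as having a carbonyl group s-cis to the reacting double bond beside it.

How high is the barrier to this step?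

No structure was relaxed in a solvent: each number there rests on single points at the gas-phase geometries and is set against the gas phase; energies are electronic, at B3LYP-D3(BJ)/def2-SVP, the barrier counted from the complex of the two partners; 0.5 kcal/mol or less counts as about the same. For this step the calculation gives a barrier of 26.3 kcal/mol in the gas phase. C6 is the one reacting carbon that carries a hydrogen. The conductor-like model lowers the barrier by 2.8 kcal/mol in acetonitrile and lowers it by 1.5 kcal/mol in toluene. The acetyl group stays on C6 from reactant to product as drawn. SMD lowers the barrier by 3.1 kcal/mol in acetonitrile and lowers it by 1.1 kcal/mol in toluene. The two methyl groups stay on C2 and C9. Which of the two continuum models is used, the conductor-like one or SMD, moves the barrier by no more than 0.5 kcal/mol for either solvent. The ring oxygen and the two carbonyl carbons of the anhydride take no part in the bonds that change. Charges are IAO charges. The labelled atoms are C6, N5 and N3 of the diazo chain and C2 and C9 of the anhydride; at them C6-C2 and N3-C9 form, while C6-N5 and C2-C9 drop to single bonds. The labelled atoms bear 0.27 e less charge, whatever its sign, at the transition state than at the reactant end of the path. In every 100 steps computed alike whose labelled atoms bear over 0.10 e less charge, signs aside, at the transition state, acetonitrile in the conductor-like model lowers the barrier in 30, raises it in 35 and leaves it about the same in 35: this step belongs to the 30 with the lower barrier; in SMD acetonitrile lowers this step's barrier.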